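`C#[C:5][CH2:3][OH:9].[H]/[N:6]=[CH:8]\C`

Six atoms make up the ring in which the bonds change: C5, C3, O9, H9, N6 and C8. Four of them come from the alcohol `C#[C:5][CH2:3][OH:9]`, where C5 is the inner carbon of the alkyne, C3 the methylene carbon beside it, O9 the hydroxyl oxygen and H9 its hydrogen. The other two come from the imine `[H]/[N:6]=[CH:8]\C`, in which N6 and C8 are joined by a double bond and C8 carries a methyl group. The whole change is written `C#[C:5][CH2:3][OH:9].[H]/[N:6]=[CH:8]\C>>[O:9]=[CH2:3].C#[C:5][CH:8](C)[NH2:6]`.

Reading round the ring gives the list of events. C5-C8 forms, which joins the alkynyl group to the imine carbon. H9-N6 forms, which turns the imine nitrogen into an amino group. C3-C5 breaks and O9-H9 breaks, which frees C3 and O9 as formaldehyde, `[CH2:3]=[O:9]`; in it C3-O9 rises to a double bond. In the amine `C#[C:5][CH:8](C)[NH2:6]`, C8-N6 drops to a single bond.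

The drawn structures leave three questions open. Where on the path does the transition state lie? How high is it? Does the hydrogen leave its oxygen while the carbon skeleton is still intact, or do all four bonds change at once?

Two conventions are needed to follow the path. For what describes the bonds, bond orders are Wiberg bond orders in the IAO basis. For the energies, barriers are counted from the complex of the two partners; unless something else is named they are given in electronic energy, in the gas phase, at B3LYP-D3(BJ)/def2-SVP.

As for the position of the saddle point, the transition state comes at 44% of the stretch of the path in which the bonds change. The calculation places there a barrier of 44.1 kcal/mol in electronic energy above the complex of the two partners at B3LYP-D3(BJ)/def2-SVP in the gas phase. A single-point energy on the same geometry yields a barrier of 52.1 kcal/mol in electronic energy above the complex of the two partners at ωB97M-V/def2-TZVP//B3LYP-D3(BJ)/def2-SVP in the gas phase.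

Just past the summit, the thing to look at is where H9 stands between its two heteroatoms, and how the alkynyl carbon C5 is shared between its old neighbour C3 and its new neighbour C8: 51% into the stretch of the path in which the bonds change, the electronic energy at B3LYP-D3(BJ)/def2-SVP in the gas phase stands at 43.1 kcal/mol above the complex of the two partners; C5-C8 is 1.81 Å long (bond order 0.61), H9-N6 is 1.07 Å long (0.72), C3-C5 is 1.73 Å long (0.66), O9-H9 is 1.50 Å long (0.18).

The question of sequence can now be put to the two bonds of C5. In the computed path, along the path C5-C8 changes before C3-C5. The same question holds for the hydrogen and the old carbon-carbon bond, and here along the path O9-H9 changes before C3-C5.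

What remains is the product end of the stretch. The distance to look at there is the one between C3 and C5, which tells how far the formaldehyde unit stands from the alkyne, next to the length of the new bond at C8: 98% into the stretch of the path in which the bonds change, the electronic energy at B3LYP-D3(BJ)/def2-SVP in the gas phase stands at 17.6 kcal/mol above the complex of the two partners; C5-C8 is 1.50 Å long (bond order 0.98), H9-N6 is 1.02 Å long (0.86), C3-C5 is 2.31 Å long (0.11), O9-H9 is 1.84 Å long (0.05).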